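The bonds to look at in `C[n:3]1[n:9][n:2][c:7](-c2ccc(-c3cccc(C#N)c3)o2)[n:4]1>>C[N-:3][N+:4]#[C:7]c1ccc(-c2cccc(C#N)c2)o1.[N:9]#[N:2]` are C7-N2 and N3-N9: both break, and none forms. One molecule gives two. The reactant is a tetrazole, a five-membered ring of four nitrogen atoms and one carbon atom, and it carries no formal charges. Its ring atoms run in the order N3, N9, N2, C7, N4, and N4 is bonded back to N3. N3 bears a methyl group, while N9, N2 and N4 bear no group. C7, the ring's one carbon, bears a furan ring, attached through a furan carbon next to the furan oxygen. The other furan carbon next to that oxygen bears a phenyl ring, and this phenyl ring has a cyano group meta to the furan link. N9 and N2 leave as a molecule of dinitrogen, in which N9-N2 is a triple bond and each of the two atoms is bonded to the other alone. The second product is an open chain. In it C7-N4 is a triple bond, and C7 bears N4 and the furan ring. N4 has a formal positive charge. N3, bonded to N4 and the methyl group, has a formal negative charge.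

A card (a summary in numbers, counted over reactions of one class) of this reaction's class rests on 48 reactions that we have computed ourselves; each is, as drawn, a loss of dinitrogen from a 2-substituted tetrazole to a nitrile imine; these reactions all start from a 2-methyltetrazole whose position 5 bears a furan-2-yl ring with a group at its own position 5. Energies are electronic energies at ωB97M-V/def2-TZVP//B3LYP-D3(BJ)/def2-SVP in the gas phase; a barrier counts from the minimum at the reactant end of the path. The barriers on the card centre on a median of 51.4 kcal/mol and, for eight of ten, stay between 50.6 kcal/mol and 52.1 kcal/mol. On its own members, one left out at a time, the card's estimate errs by 0.5 kcal/mol on the mean and stays within two kcal/mol for 100% of them. The other members' median gives this reaction 51.4 kcal/mol. For this reaction the calculation gives a barrier of 52.1 kcal/mol. Among the card's barriers this one lies at the upper edge of the span that holds eight of ten, within 0.1 kcal/mol of that end. The estimate missed by 0.7 kcal/mol, too low; that is larger than the card's mean error of 0.5 kcal/mol. At the saddle point, in eight of ten of the card's reactions C7-N2 measures between 1.80 Å and 1.81 Å; the card's estimate is 1.81 Å, the calculated length 1.81 Å; in eight of ten of the card's reactions N3-N9 measures between 2.07 Å and 2.13 Å; the card's estimate is 2.10 Å, the calculated length 2.12 Å.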